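Start with the groups on the reacting atoms, as drawn: `C=C[N:6]=[N+:8]=[N-:5].CS(=O)(=O)/[CH:3]=[CH:9]/C>>C=C[N:6]1[N:8]=[N:5][C@@H:3](S(C)(=O)=O)[C@@H:9]1C`. On the azide, N6 is the nitrogen that carries the vinyl group, N8 is the middle nitrogen with the formal plus charge, and N5 is the end nitrogen with the formal minus charge and no other group on it. The two alkene carbons differ: C3 carries the methylsulfonyl group and one hydrogen, and C9 carries the methyl group and one hydrogen.

The step drawn here, read from left to right, is a 1,3-dipolar cycloaddition of an azide to an alkene.

Two bonds form in it, N6-C9 and N5-C3. The drawing puts the end nitrogen N5 on the carbon with the methylsulfonyl group, and the vinyl-bearing N6 on the carbon with the methyl group. C9-C3 and N6-N8 each drop to a single bond. The molecule on the right holds a five-membered ring, made of three nitrogens and two carbons. In that ring N6 keeps its vinyl group, C3 keeps the methylsulfonyl group and C9 keeps the methyl group.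

The drawing stops there, and the rest comes from the calculation. For the bonds, by bond order is meant the Wiberg bond order in the IAO basis, by charge the IAO charge. For the energies, unless something else is named, an energy here is an electronic energy at B3LYP-D3(BJ)/def2-SVP in the gas phase and a barrier is counted from the complex of the two partners.

The atoms to look at are N6 with C9, and N5 with C3. 4% into the stretch of the path in which the bonds change, the electronic energy at B3LYP-D3(BJ)/def2-SVP in the gas phase stands at 12.7 kcal/mol above the complex of the two partners; N6-C9 is 2.48 Å long (bond order 0.07), N5-C3 is 2.68 Å long (0.05).

Where on this stretch does the transition state lie? 44% of the stretch of the path in which the bonds change lies before the transition state.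

How high is that transition state? The calculation gives a barrier that comes to 20.3 kcal/mol in electronic energy above the complex of the two partners at B3LYP-D3(BJ)/def2-SVP in the gas phase. Right beside that number stands a barrier that comes to 24.0 kcal/mol in electronic energy above the complex of the two partners at ωB97M-V/def2-TZVP//B3LYP-D3(BJ)/def2-SVP in the gas phase.

How far have the two forming bonds got at that point? The two forming bonds have made 33% of their change in bond order at the transition state, on average: by that measure (under 40% early, over 60% late) it is early; where it lies on the way, in per cent of the stretch, is another measure.

Which of the two is in front there? At the transition state, N6-C9 and N5-C3 are about equally far along.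

And along the whole path, do N6-C9 and N5-C3 change together, or one after the other? Along the path N6-C9 and N5-C3 change together. N6-C9 has made half of its change by 56% of the stretch of the path in which the bonds change, and N5-C3 has made half of its change by 57% of that stretch.

Now go over the top. The atoms to look at are again N6 with C9, and N5 with C3. 74% into the stretch of the path in which the bonds change, the electronic energy at B3LYP-D3(BJ)/def2-SVP in the gas phase stands at 8.6 kcal/mol above the complex of the two partners; N6-C9 is 1.81 Å long (bond order 0.70), N5-C3 is 1.85 Å long (0.73).

The point at 74% of that stretch is not the path's end: its energy stands 30.6 kcal/mol above the minimum at the product end of the path. The step comes out with a reaction energy that comes to -22.0 kcal/mol in electronic energy between the minima at the two ends of the path at B3LYP-D3(BJ)/def2-SVP in the gas phase.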